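The bonds at issue in `C/[N:7]=[CH:8]/[O:1][c:4]1ccc(-c2ccccc2)cn1>>C[N:7]([CH:8]=[O:1])[c:4]1ccc(-c2ccccc2)cn1` are C4-N7, which forms, and C4-O1, which breaks. As drawn, from left to right, this step is a Chapman rearrangement. The reactant is an imidate of formic acid, and O1 is its bridging oxygen, bonded to C8 on one side and to C4 on the other. C8 carries a single hydrogen and a double bond to N7. N7 has one further partner, a methyl group. C4 belongs to a pyridine ring and stands directly beside the ring nitrogen. That ring has six members, and a phenyl group is attached to it at the carbon para to C4. O1 and N7 are both bonded to C8, and C4 passes from the one to the other. C8-N7 drops to a single bond, and O1-C8 rises to a double bond. The product is a formamide, isomeric with the reactant. Its nitrogen, N7, bears three carbon partners: the methyl carbon, C8 and the ring carbon C4. O1 is now the carbonyl oxygen, bonded to C8 alone. The formyl group of the product consists of C8, its hydrogen and O1. Each barrier stands above the reactant at its lowest located minimum; nothing was optimised in a solvent model: the gas-phase geometries are kept, and the energy in such a model is computed on them as they are; the level is B3LYP-D3(BJ)/def2-SVP throughout, and the kind of energy is electronic. For this step the calculation gives a barrier of 39.9 kcal/mol in the gas phase and of 38.6 kcal/mol in a conductor-like polarizable continuum model of toluene, a shift of -1.3 kcal/mol with the change of medium. Among the steps counted for the class, 151 in all, this change of medium moves the barrier by -1.1 kcal/mol in the median; -1.9 kcal/mol to -0.6 kcal/mol covers eight of ten steps; this step, itself counted, lies within that span. Should a further step of the class come up, its barrier in the gas phase less 1.1 kcal/mol stands for the one in the conductor-like model of toluene; the margin that goes with the estimate is 0.8 kcal/mol, the farthest that the span runs from its median; the margin tells how well the one medium's barrier can stand in for the other's, nothing on the continuum model's accuracy; the margin of this class is larger than half of its median shift (0.8 kcal/mol against 1.1 kcal/mol): in eight of ten counted steps the barrier shifts the same way, by -1.9 kcal/mol at one end and -0.6 kcal/mol at the other. For the step at hand, 39.9 kcal/mol less 1.1 kcal/mol gives 38.8 kcal/mol, and the calculation in the conductor-like model of toluene has 38.6 kcal/mol, a distance of 0.2 kcal/mol, inside the margin; the barrier in the gas phase, left as it is, lies 1.3 kcal/mol from the value computed in the conductor-like model of toluene.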